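Let us begin with what the forecaster had on the board: the two structures, the bonds that change, the level and the medium. It could see no energy, no length and no bond order from the calculation.

Here is the step, labels and all: `O=[N+]([O-])C1=NNc2nc([S@:9]([CH2:4][CH:5]=[CH2:7])=[O:1])nn2[C@@H]1c1ccc(O)c(O)c1>>n1c([S:9][O:1][CH2:7][CH:5]=[CH2:4])nc2n1[C@@H](C([N+]([O-])=O)=NN2)c1cc(O)c(O)cc1`.

In kind, the step is a [2,3]-sigmatropic shift of an allyl sulfoxide.

Let us read the drawing together. In the reactant S9 carries O1, the methylene carbon C4 and a carbon of the fused ring system, and the double bond sits between C5 and C7. In the product S9 carries O1 and that same ring carbon, O1 carries C7, and the double bond sits between C4 and C5. So C7-O1 forms and C4-S9 breaks. S9 stands on the five-membered ring of the fused system, and the nitro group and the dihydroxyphenyl ring stand on its six-membered ring.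

What height and what lengths would someone reason toward from this drawing alone? The forecaster reasoned that the electron-poor ring on sulfur should slightly weaken C4-S9. It expected a barrier a little below that of simple alkyl sulfoxides. The forecaster inferred the scale of the barrier from the readiness of allyl aryl sulfoxides to racemize with mild warming. It assumed that electronic energies without zero-point correction would run slightly higher, and it judged that the activated ring would pull the value down. The forecaster thought that the large size of sulfur would show in a stretched C4-S9 bond at the saddle point. It expected the forming C7-O1 bond to be still long there.

Now we turn to the calculation. Both energies and geometries are those of a neural network potential, OrbMol v2. One convention for the board: barriers start from the reactant-side minimum, as gas-phase electronic energy, where nothing else is named.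

We take the overall balance of the step first, where the calculation yields a -4.3 kcal/mol reaction energy, from one end of the path to the other. And how high is the climb? We write down a 22.4 kcal/mol barrier. The blind forecast of 20.0 kcal/mol for the barrier lay 2.4 kcal/mol too low. The path started from a single starting conformer.

Next, what does the saddle point look like? Bond orders are Wiberg values, taken from GFN2-xTB. Among the bonds whose order changes, we note an S9-O1 bond order of 1.63 at the saddle, a C5-C4 bond order of 1.48 and a C7-C5 bond order of 1.46.

Now the bond that breaks, which shows a C4-S9 bond order of 0.37. On the board we set C4-S9 measuring 1.84 Å in the path's first minimum next to C4-S9 measuring 2.38 Å at the transition state. The guess of 2.40 Å for C4-S9 came out 0.02 Å too long.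

Then the bond that forms, which shows a C7-O1 bond order of 0.33. Here we set C7-O1 measuring 1.45 Å in the path's last minimum next to C7-O1 measuring 2.02 Å at the transition state. The guess of 2.05 Å for C7-O1 ended up 0.03 Å too long. The potential was built to copy ωB97M-V/def2-TZVPD. The energy of the saddle point was lowered by three tenths of a kcal/mol, to match DFT on similar steps. The sign of the gas-phase reaction energy is no guide to solution, where an allylic sulfoxide is as a rule favoured over its sulfenate, though less so with an electron-poor ring on sulfur.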